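`C[C:2]1([O:3][C:1](=O)O)C[O:9]1`

Bonds to track in this one: C1-O9, C1-O3, C2-O9 and C2-O3, all read off the drawn reaction `C[C:2]1([O:3][C:1](=O)O)C[O:9]1>>C[C:2](C[O:9][C:1](=O)O)=[O:3]`. A carbon-oxygen bond forms, two carbon-oxygen bonds break and a carbon-oxygen single bond becomes a double bond: this step and the other members of its class, steps that start from one molecule, taken from two public data sets and computed anew, share this pattern of bonds. The class takes in which changing bonds share an atom and leaves out all else in a structure; in size the members go up to 10 non-hydrogen atoms.

The reactant is a single neutral molecule built on an epoxide: a three-membered ring of C2, O9 and a methylene carbon. C2 is the substituted ring carbon, and it carries a methyl group and, outside the ring, O3. O3 links C2 to C1, and C1 is the carbon of a hydrogen carbonate group, with a carbonyl oxygen and a hydroxyl group beside O3. O9 is bonded to C2 and the methylene carbon and has no link to C1. Four atoms do the work: C1, O3, C2 and O9. C1-O9 forms. C1-O3 breaks. C2-O9 breaks, and the epoxide ring opens. C2-O3 rises to a double bond. At the saddle point these reacting atoms form a ring of four atoms. The product is an open chain: the new C1-O9 bond makes O9 the link between the methylene carbon and the hydrogen carbonate group, and C2 is now a ketone carbon, double-bonded to O3 and bearing the methyl group and the methylene carbon.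

The two barriers told here count from the minimum at the reactant end of the path; in this class one molecule passes through the saddle point; all at B3LYP-D3(BJ)/def2-SVP, geometries and harmonic frequencies too, as an ideal gas at 298.15 K and 1 atm. To the electronic barrier are added the changes in zero-point energy and thermal enthalpy and the entropy term, which is minus the temperature times the change in entropy. A correction of -1.3 kcal/mol leads from this step's barrier of 40.1 kcal/mol in electronic energy to 38.8 kcal/mol in free energy. In the 110 steps counted for this class the median correction is -2.1 kcal/mol, four in five from -3.4 kcal/mol to -0.9 kcal/mol; this step's correction lies inside that range. A margin of 1.3 kcal/mol around the electronic barrier less 2.1 kcal/mol took in at least four in five of these steps: keep it for a further step. On this step the rule predicts 38.0 kcal/mol, the calculation finds 38.8 kcal/mol, 0.8 kcal/mol away, inside the margin.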